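The question is which bonds change in `C1CCN(/[C:1](=[CH:2]/[CH:9]=[CH2:3])[CH:7]=[CH2:6])C1>>C1CCN([C:1]2=[CH:7][CH2:6][CH2:3][CH:9]=[CH:2]2)C1` and what barrier this step has.

One bond has to be made, C3-C6, and it joins the two methylene ends of the open chain; no bond breaks outright. Read from one end, the chain of `[CH2:3]=[CH:9]/[CH:2]=[C:1](\[CH:7]=[CH2:6])N1CCCC1` runs C3, C9, C2, C1, C7, C6. It has double bonds at C3-C9, C2-C1 and C7-C6, and single bonds at C9-C2 and C1-C7, so it is a conjugated triene. The pyrrolidine ring stands on C1 through its nitrogen. In the drawing C9 and C7 are cis across C2-C1, so the chain can bring its two ends, C3 and C6, toward each other.

Now the bookkeeping of the bonds. C3 and C6 each take on the new bond, so C3-C9 drops to a single bond and C7-C6 drops to a single bond. That leaves C9 and C7 each with a valence to place, and C2-C1 supplies the partners: C2-C1 drops to a single bond, C9-C2 rises to a double bond and C1-C7 rises to a double bond. All six of these changes belong to the same step. Three double bonds on the left become two on the right, and the new single bond C3-C6 closes the ring.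

The product `[CH:9]1=[CH:2][C:1](N2CCCC2)=[CH:7][CH2:6][CH2:3]1` carries a six-membered carbon ring beside the untouched pyrrolidine ring. In that carbon ring, C3 and C6 are neighbouring methylene groups, and the nitrogen stands on C1, an inner carbon of the two conjugated double bonds.

No structure was relaxed in a solvent: each number there rests on single points at the gas-phase geometries and is set against the gas phase; energies are electronic, at B3LYP-D3(BJ)/def2-SVP, the barrier counted from the minimum at the reactant end of the path; 0.5 kcal/mol or less counts as about the same. The calculation gives this ring closure a barrier of 19.6 kcal/mol in the gas phase. In acetonitrile the conductor-like model raises the barrier by 0.6 kcal/mol and SMD raises it by 0.2 kcal/mol: the second counts as about the same as in the gas phase. In toluene the conductor-like model raises the barrier by 0.3 kcal/mol and SMD lowers it by 0.2 kcal/mol: both count as about the same as in the gas phase. Between the two solvents in the conductor-like model the barrier differs by 0.3 kcal/mol, which counts as about the same. Charges are IAO charges. The labelled atoms are the six chain carbons C1, C2, C3, C6, C7 and C9 as drawn; at them C3-C6 forms, C9-C2 and C1-C7 rise to double bonds, and C3-C9, C2-C1 and C7-C6 drop to single bonds. At the transition state the labelled atoms bear about as much charge, signs aside, as at the reactant end of the path. In every 100 steps computed alike whose labelled atoms bear about as much charge, signs aside, at the transition state, acetonitrile in the conductor-like model lowers the barrier in 51, raises it in 16 and leaves it about the same in 33: this step belongs to the 16 with the higher barrier; in SMD acetonitrile leaves this step's barrier about the same.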